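Groups at the reacting atoms first. In the ketene `C[C:8](Cl)=[C:5]=O`, C8 bears a methyl group and a chlorine and is double-bonded to C5, whose other double bond goes to an unlabelled oxygen. C5 bears nothing else. In the aldehyde `COC(=O)OC[CH:7]=[O:2]`, C7 bears one hydrogen and a methylene group, and its double bond goes to O2. The methylene carbon is joined to an oxygen of a methyl carbonate group, with two atoms between C7 and the carbonate carbon. Neither molecule has a ring or a stereocentre as drawn.

The whole step as drawn: `C[C:8](Cl)=[C:5]=O.COC(=O)OC[CH:7]=[O:2]>>COC(=O)OC[C@@H:7]1[C@:8](C)(Cl)[C:5](=O)[O:2]1`. The step drawn here, read from left to right, is a [2+2] cycloaddition of a ketene with a carbonyl compound to a beta-lactone.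

Four labelled atoms take part, two from each molecule: C8 and C5 from the ketene, C7 and O2 from the aldehyde. Two bonds form, each joining one molecule to the other. C8-C7 forms between the carbon bearing the methyl group and chlorine and the aldehyde carbon. C5-O2 forms between the ketene carbon that holds the unlabelled oxygen and the aldehyde oxygen. C8-C5 drops to a single bond, and C7-O2 drops to a single bond. The unlabelled oxygen stays double-bonded to C5, and the carbonate chain stays attached to C7 through its methylene group.

New in the product `COC(=O)OC[C@@H:7]1[C@:8](C)(Cl)[C:5](=O)[O:2]1` is a four-membered ring running C7, C8, C5, O2. C5 now bears the ring oxygen O2 and its carbonyl oxygen, C8 keeps its methyl group and chlorine on a ring carbon, and C7 keeps its hydrogen and the chain. C7 and C8 are stereocentres as drawn.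

Electronic energies in the gas phase, barriers from the separated molecules; both levels on geometries from B3LYP-D3(BJ)/def2-SVP. +3.9 kcal/mol: by so much this step's barrier moves from B3LYP-D3(BJ)/def2-SVP, 18.4 kcal/mol, to B3LYP-D3(BJ)/def2-TZVP, 22.3 kcal/mol. In its class, 357 steps computed alike, the same change comes to +3.0 kcal/mol in the median and to between +2.2 kcal/mol and +4.1 kcal/mol in eight of ten: this step lies inside that span. The barrier at B3LYP-D3(BJ)/def2-SVP with the class's median added came within 1.1 kcal/mol of the barrier at B3LYP-D3(BJ)/def2-TZVP in eight of ten or more of these steps: allow for as much on a next step of the class. Tried on this step: 21.4 kcal/mol expected, 22.3 kcal/mol found at B3LYP-D3(BJ)/def2-TZVP: off by 0.9 kcal/mol, inside the allowance.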